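In `CC/[N:2]=[C:8](\C)[N:1](C)[C:6](=O)C(C)C>>CC[N:2](/[C:8](C)=[N:1]/C)[C:6](=O)C(C)C`, the bond to be made is C6-N2 and the bond to be broken is C6-N1. As drawn, from left to right, this step is a 1,3-shift of an acyl group between the two nitrogens of an amidine. The reactant is an open-chain amidine with C8 at its centre. C8 carries a methyl group and stands between the two nitrogens, joined to N2 by a double bond and to N1 by a single bond. N2 carries an ethyl group and has C8 as its one other neighbour. N1 carries a methyl group and the acyl carbon C6 as well as C8. C6 is a carbonyl carbon, double-bonded to its oxygen, and its remaining substituent is an isopropyl group. C6 passes from N1 to N2. N1-C8 rises to a double bond and C8-N2 drops to a single bond. In the product, N2 has three carbon neighbours, namely the carbon of the ethyl group, C6 and C8. N1 there has two neighbours, its methyl carbon and C8, and bears no acyl group. Every barrier is taken from the reactant at its lowest located minimum; the structures are the gas-phase ones throughout, and a solvent model is laid on them in single-point calculations; the level is B3LYP-D3(BJ)/def2-SVP throughout, and the kind of energy is electronic. From the gas phase to a conductor-like polarizable continuum model of toluene this step's barrier goes from 27.7 kcal/mol to 26.1 kcal/mol, a shift of -1.6 kcal/mol with the change of medium. Among the steps counted for the class, 86 in all, the shifts centre on a median of -1.1 kcal/mol, with eight of ten inside -2.0 kcal/mol to -0.4 kcal/mol; this step, itself counted, lies within that span. With a further step of the class in view, its barrier in the gas phase less 1.1 kcal/mol stands for the one in the conductor-like model of toluene, plus or minus 0.9 kcal/mol, the span's greatest distance from the median; such a margin leaves the continuum model's own error aside; with 0.9 kcal/mol of margin on 1.1 kcal/mol, eight cases of ten share the sign of the shift, while its size runs from -2.0 kcal/mol to -0.4 kcal/mol. This step's barrier by the rule is 27.7 kcal/mol less 1.1 kcal/mol, which is 26.6 kcal/mol, beside 26.1 kcal/mol computed in the conductor-like model of toluene, a distance of 0.5 kcal/mol, inside the margin; with nothing taken off the gap would be 1.6 kcal/mol.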